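`CC[C@@:3]([CH2:6]C)([O-:1])[C:8](c1ccncc1)=[O:9]`

A: One bond forms and one breaks: C6-C8 forms and C3-C6 breaks, in `CC[C@@:3]([CH2:6]C)([O-:1])[C:8](c1ccncc1)=[O:9]>>CC[C:3](=[O:1])[C@:8](c1ccncc1)([CH2:6]C)[O-:9]`.

B: Which group travels, and what happens at the two oxygens?

A: The ethyl group on C3 moves through its methylene carbon, C6, onto C8. C3 has four neighbours on the left and three on the right, and C8 has three on the left and four on the right. The negative charge is drawn on O1 on the left and on O9 on the right. O1-C3 rises to a double bond, and C8-O9 drops to a single bond.

B: And what stays in place?

A: The second ethyl group stays on C3, the pyridine ring stays on C8, and the carbon-carbon bond joining those two atoms remains.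

A: The step drawn here, read from left to right, is an alpha-ketol rearrangement of an alkoxide, a carbon group passing from the carbinol carbon to the carbonyl carbon.

B: Then the open points. How high is the saddle point between `CCC([O-])(CC)C(=O)c1ccncc1` and `CCC(=O)[C@@]([O-])(CC)c1ccncc1`? Does that height stay the same when the level of theory changes? What does the medium do to it?

A: Start with the convention. Unless something else is named, an energy here is an electronic energy at ωB97M-V/def2-TZVP on geometries from B3LYP-D3(BJ)/ma-def2-SVP (with p functions on hydrogen) in a conductor-like polarizable continuum model of water and a barrier is counted from the reactant at its lowest located minimum; the geometries were optimised in that medium too. For this passage of C6 from C3 to C8, the calculation gives a barrier of 20.6 kcal/mol in electronic energy above the reactant at its lowest located minimum at ωB97M-V/def2-TZVP//B3LYP-D3(BJ)/ma-def2-SVP (with p functions on hydrogen) in a conductor-like polarizable continuum model of water.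

B: That is one number for one saddle point. What do other levels give on the same structures?

A: Keeping the structures of the saddle point and of the minima on both sides as B3LYP-D3(BJ)/ma-def2-SVP (with p functions on hydrogen) gave them, the barrier in electronic energy above the reactant at its lowest located minimum in a conductor-like polarizable continuum model of water is 16.7 kcal/mol at B3LYP-D3(BJ)/ma-def2-SVP (with p functions on hydrogen), 15.5 kcal/mol at B3LYP-D3(BJ)/def2-TZVP, 17.1 kcal/mol at PBE0-D3(BJ)/def2-TZVP, 20.2 kcal/mol at ωB97X-D/def2-TZVP and 20.6 kcal/mol at ωB97M-V/def2-TZVP.

B: Now the medium. What does the first one do to the barrier?

A: Going from the gas phase to a conductor-like polarizable continuum model of dichloromethane at B3LYP-D3(BJ)/ma-def2-SVP (with p functions on hydrogen), both on the geometries optimised in a conductor-like polarizable continuum model of water, in electronic energy, raises the barrier, counted from the reactant at its lowest located minimum, by 3.4 kcal/mol.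

B: The next one?

A: Going from the gas phase to a conductor-like polarizable continuum model of acetonitrile at B3LYP-D3(BJ)/ma-def2-SVP (with p functions on hydrogen), both on the geometries optimised in a conductor-like polarizable continuum model of water, in electronic energy, raises the barrier, counted from the reactant at its lowest located minimum, by 3.9 kcal/mol.

B: And the medium of the geometries?

A: Going from the gas phase to a conductor-like polarizable continuum model of water at B3LYP-D3(BJ)/ma-def2-SVP (with p functions on hydrogen), both on the geometries optimised in a conductor-like polarizable continuum model of water, in electronic energy, raises the barrier, counted from the reactant at its lowest located minimum, by 4.0 kcal/mol.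

B: Where does the step lead?

A: The step shows a reaction energy of -7.2 kcal/mol in electronic energy between the minima at the two ends of the path at B3LYP-D3(BJ)/ma-def2-SVP (with p functions on hydrogen) in a conductor-like polarizable continuum model of water. The step has a reaction energy of -6.9 kcal/mol in electronic energy between the minima at the two ends of the path at ωB97M-V/def2-TZVP//B3LYP-D3(BJ)/ma-def2-SVP (with p functions on hydrogen) in a conductor-like polarizable continuum model of water.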